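`C[C@@:3]1(c2cccc(Cl)c2)[CH:6]=[CH:4][O:1]1>>C/[C:3](c1cccc(Cl)c1)=[CH:6]/[CH:4]=[O:1]`

`C[C@@:3]1(C(F)F)[CH:6]=[CH:4][O:1]1>>C/[C:3](C(F)F)=[CH:6]/[CH:4]=[O:1]`

The two reactions drawn here belong to one class: read from left to right, each is a four-electron ring opening of a 2H-oxete.

The two structures differ at one position: C3 bears a 3-chlorophenyl group in the 3-chlorophenyl member and a difluoromethyl group in the difluoromethyl member. Each reactant is a four-membered ring of one oxygen and three carbons, with one carbon-carbon double bond in the ring. Going round the ring, O1 is joined to C3, C3 to C6, C6 to C4 by the double bond, and C4 back to O1. C3 is the saturated ring carbon; besides its two ring bonds it carries a methyl group, common to both members, and the varied group. C4 and C6 each carry one hydrogen. In both reactions the bond that breaks is O1-C3, and no bond forms between atoms that were previously unconnected. O1-C4 rises to a double bond, C6-C3 rises to a double bond, and C4-C6 drops to a single bond. The varied group is attached directly to C3, the atom at which O1-C3 breaks. Each product is an open-chain unsaturated aldehyde, with the methyl group and the varied group on the alkene carbon C3.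

Gaps of 1.0 kcal/mol or less are left uncalled; electronic energy and the gas phase apply to every barrier here; no structure is optimised anew for either level: the geometries are those of B3LYP-D3(BJ)/def2-SVP; either member's barrier starts from the reactant at its lowest located minimum.

At M06-2X/def2-TZVP the barrier is 29.3 kcal/mol for the 3-chlorophenyl member and 30.5 kcal/mol for the difluoromethyl member; the gap is 1.2 kcal/mol, and the lower barrier is the 3-chlorophenyl member's.

The 3-chlorophenyl member's barrier stands at 26.5 kcal/mol and the difluoromethyl member's at 27.7 kcal/mol at ωB97M-V/def2-TZVP, a gap of 1.2 kcal/mol with the 3-chlorophenyl member as the lower.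

The barriers move by -2.8 kcal/mol for the 3-chlorophenyl member and by -2.8 kcal/mol for the difluoromethyl member between M06-2X/def2-TZVP and ωB97M-V/def2-TZVP: taken as the difluoromethyl member's barrier less the 3-chlorophenyl member's, the gap is +1.2 kcal/mol before the change and after, the same to the tenth.

Among 368 counted pairs that 264 reactions of the class form, the same change of level moves a barrier by 2.6 kcal/mol in the median and a pair's gap by 0.2 kcal/mol, sizes without sign; eight of ten gaps move by 0.4 kcal/mol or less; of the 296 pairs whose gap is called at M06-2X/def2-TZVP, the order at ωB97M-V/def2-TZVP is the same in 288, the reverse in none and too close to call in 8; this pair is one of those counted.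

For a further pair of this class, the gap at ωB97M-V/def2-TZVP is usually found within 0.4 kcal/mol of the gap at M06-2X/def2-TZVP; a single barrier is another matter: its median move, 2.6 kcal/mol, is at least twice the gap's, 0.2 kcal/mol; these numbers are on the change of level alone, not on how true either level is.

This pair's own move of the gap, 0.0 kcal/mol, lies within the 0.4 kcal/mol that covers eight cases of ten; the pair's order holds: the 3-chlorophenyl member has the lower barrier at M06-2X/def2-TZVP and at ωB97M-V/def2-TZVP.

How often such an estimate holds was counted on some computed cases of the class; for further cases it may hold less often.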